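Here is the step on the board, with the reacting atoms labelled: `CS[C:3](=[S:5])[O:2][C:4](C)(C)[CH2:6]C(=O)C(F)(F)F>>CS[C:3]([SH:5])=[O:2].C[C:4](C)=[CH:6]C(=O)C(F)(F)F`. C4 carries two methyl groups and the oxygen O2. Next to it stands C6, which carries the hydrogen H6 and a carbonyl group that ends in a trifluoromethyl group. O2 is joined to C3, and C3 holds the thione sulfur S5 and a methylthio group.

The step drawn here, read from left to right, is a Chugaev elimination.

Let us read the bonds off the drawing. H6-S5 forms, while H6-C6 and C4-O2 break. C6-C4 rises to a double bond, O2-C3 rises to a double bond, and C3-S5 drops to a single bond. Two molecules stand on the right: the one with C3, now bearing the new thiol hydrogen H6, and the one with the carbonyl group and the two methyl groups on C4.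

We have the saddle point and the minima on both sides optimised at B3LYP-D3(BJ)/def2-SVP, and every other level here is a single point on those geometries. At the saddle point the reacting atoms form a ring of six atoms, and the arrangement is s-cis: the oxygen of the carbonyl group on C6 lies on the same side of its bond to C6 as the forming double bond C6-C4.

Now the open questions. How high is the barrier? What is the reaction energy between the two sides? And how far do these numbers differ from level to level?

Unless the sentence names something else, read every energy as electronic energy at B3LYP-D3(BJ)/def2-SVP in the gas phase and every barrier as measured from the reactant at its lowest located minimum.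

We begin with the level of the geometry, where the calculation gives a 26.5 kcal/mol barrier at B3LYP-D3(BJ)/def2-SVP in the gas phase, in electronic energy, above the reactant at its lowest located minimum. For the two sides we write down a reaction energy of 8.3 kcal/mol at B3LYP-D3(BJ)/def2-SVP in the gas phase, in electronic energy, between the separate, relaxed molecules of the two sides.

Now the single points, one at a time, beginning with B3LYP/def2-SVP. Here the step has a 25.7 kcal/mol barrier at B3LYP/def2-SVP//B3LYP-D3(BJ)/def2-SVP in the gas phase, in electronic energy, above the reactant at its lowest located minimum. Its two sides stand at a reaction energy of -0.8 kcal/mol at B3LYP/def2-SVP//B3LYP-D3(BJ)/def2-SVP in the gas phase, in electronic energy, between the separate, relaxed molecules of the two sides. With B3LYP-D3(BJ)/def2-SVP as the reference, B3LYP/def2-SVP//B3LYP-D3(BJ)/def2-SVP moves the barrier, counted from the reactant at its lowest located minimum, by no more than 0.8 kcal/mol, in electronic energy in the gas phase: the two values count as about the same.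

What does another basis set give? We turn to B3LYP-D3(BJ)/def2-TZVP. The step now shows a 24.9 kcal/mol barrier at B3LYP-D3(BJ)/def2-TZVP//B3LYP-D3(BJ)/def2-SVP in the gas phase, in electronic energy, above the reactant at its lowest located minimum, and on the board beside it goes a reaction energy of 2.1 kcal/mol at B3LYP-D3(BJ)/def2-TZVP//B3LYP-D3(BJ)/def2-SVP in the gas phase, in electronic energy, between the separate, relaxed molecules of the two sides. With B3LYP-D3(BJ)/def2-SVP as the reference, B3LYP-D3(BJ)/def2-TZVP//B3LYP-D3(BJ)/def2-SVP gives a barrier, counted from the reactant at its lowest located minimum, that is 1.6 kcal/mol lower, in electronic energy in the gas phase.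

And another functional, on the basis set we started from? We note a 28.4 kcal/mol barrier at PBE0-D3(BJ)/def2-SVP//B3LYP-D3(BJ)/def2-SVP in the gas phase, in electronic energy, above the reactant at its lowest located minimum, then a reaction energy of 12.0 kcal/mol at PBE0-D3(BJ)/def2-SVP//B3LYP-D3(BJ)/def2-SVP in the gas phase, in electronic energy, between the separate, relaxed molecules of the two sides. With B3LYP-D3(BJ)/def2-SVP as the reference, PBE0-D3(BJ)/def2-SVP//B3LYP-D3(BJ)/def2-SVP gives a barrier, counted from the reactant at its lowest located minimum, that is 1.9 kcal/mol higher, in electronic energy in the gas phase.

Two levels remain, ωB97X-D/6-311+G(d,p) and ωB97M-V/def2-TZVP. The former brings a 29.9 kcal/mol barrier at ωB97X-D/6-311+G(d,p)//B3LYP-D3(BJ)/def2-SVP in the gas phase, in electronic energy, above the reactant at its lowest located minimum, along with a reaction energy of 5.7 kcal/mol at ωB97X-D/6-311+G(d,p)//B3LYP-D3(BJ)/def2-SVP in the gas phase, in electronic energy, between the separate, relaxed molecules of the two sides. With B3LYP-D3(BJ)/def2-SVP as the reference, ωB97X-D/6-311+G(d,p)//B3LYP-D3(BJ)/def2-SVP gives a barrier, counted from the reactant at its lowest located minimum, that is 3.4 kcal/mol higher, in electronic energy in the gas phase.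

The last entry on our board has a 33.2 kcal/mol barrier at ωB97M-V/def2-TZVP//B3LYP-D3(BJ)/def2-SVP in the gas phase, in electronic energy, above the reactant at its lowest located minimum, and for its two sides a reaction energy of 7.8 kcal/mol at ωB97M-V/def2-TZVP//B3LYP-D3(BJ)/def2-SVP in the gas phase, in electronic energy, between the separate, relaxed molecules of the two sides. With B3LYP-D3(BJ)/def2-SVP as the reference, ωB97M-V/def2-TZVP//B3LYP-D3(BJ)/def2-SVP gives a barrier, counted from the reactant at its lowest located minimum, that is 6.7 kcal/mol higher, in electronic energy in the gas phase.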